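At the reactant end of the path two separate molecules face each other: the ylide `C/[N+:1]([CH2-:4])=[CH:2]/C#N` and the alkene `CC(C)(C)[CH:3]=[CH2:9]`. In the ylide, the positively charged nitrogen N1 carries a methyl group and stands between two carbon atoms. One is the methylene carbon C4, drawn with the negative charge; the other is C2, which bears the cyano group. In the alkene, C3 carries the tert-butyl group and C9 is the unsubstituted methylene end. The product `CC(C)(C)[C@H:3]1[CH2:4][N:1](C)[C@@H:2](C#N)[CH2:9]1` is a ring of five atoms, made up of N1, C2, C9, C3 and C4. Reading the two sides against each other shows what has to happen. The bond C2-C9 forms and the bond C4-C3 forms, so the cyano-bearing carbon is joined to the methylene end of the alkene, and the ylide's methylene carbon to the carbon with the tert-butyl group. The alkene bond C9-C3 drops to a single bond. The formal charges on N1 and C4 are gone in the product, where the nitrogen is a neutral amine with three single bonds. The transition state has the exo shape.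

Three questions are open. Does the ring close in a single passage, or is there a halt on the way? Where along the path does the transition state lie? How high is the climb to it?

Two conventions are needed for what comes next: the bond orders are of Wiberg's kind, in the IAO basis, and energies are given in electronic energy at B3LYP-D3(BJ)/def2-SVP in the gas phase, unless something else is named, and a barrier is counted from the complex of the two partners. On the course of the ring closure, the path runs in one stage. The place to look at now is the top of the energy profile, and there the two gaps between the partners, from C2 to C9 and from C4 to C3. As to its place, the transition state comes at 44% of the stretch of the path in which the bonds change, and judged by how far the bond changes have come, the transition state is early. The molecule at that place is described by its energy, two distances and two bond orders: 44% into the stretch of the path in which the bonds change, the electronic energy at B3LYP-D3(BJ)/def2-SVP in the gas phase stands at 7.5 kcal/mol above the complex of the two partners; C2-C9 is 2.48 Å long (bond order 0.25), C4-C3 is 2.34 Å long (0.31). Each new bond also has a midpoint of its own change. In the calculation, C2-C9 is half changed at 61% of the stretch of the path in which the bonds change, and C4-C3 is half changed at 56% of that stretch.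

The height of the climb is the next question. The geometry's own level yields a 7.5 kcal/mol barrier in electronic energy above the complex of the two partners at B3LYP-D3(BJ)/def2-SVP in the gas phase. A single-point energy on the same structures gives a 9.5 kcal/mol barrier in electronic energy above the complex of the two partners at ωB97M-V/def2-TZVP//B3LYP-D3(BJ)/def2-SVP in the gas phase.

What remains is the product end, where the five atoms already make up a ring and the thing to read is how close the two new bonds stand to ordinary single bonds between carbon atoms: 98% into the stretch of the path in which the bonds change, the electronic energy at B3LYP-D3(BJ)/def2-SVP in the gas phase stands at 34.2 kcal/mol below the complex of the two partners; C2-C9 is 1.77 Å long (bond order 0.88), C4-C3 is 1.66 Å long (0.94).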